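Student: What happens to the atoms in this ring opening, and what barrier does the calculation give for it?

Tutor: Start with the groups on the ring carbons in `C[Si](C)(C)O[C:7]1=[CH:3][S:1][C@H:9]1C>>C[Si](C)(C)O/[C:7](=[CH:9]\C)[CH:3]=[S:1]`. C7 carries a trimethylsilyloxy group through its oxygen, C9 carries a methyl group and a hydrogen, and C3, which stands between C7 and the sulfur S1, carries a hydrogen. As drawn, from left to right, this step is a four-electron ring opening of a 2H-thiete. The reactant is a four-membered ring of S1, C3, C7 and C9, with a double bond between C3 and C7. S1-C9 breaks, and the ring opens into a chain. S1-C3 rises to a double bond, C7-C9 rises to a double bond, and C3-C7 drops to a single bond. In the product, S1 is a terminal sulfur at one end of the chain, and C9, a stereocentre in the reactant, is an alkene carbon. Barriers from the reactant at its lowest located minimum, in electronic energy, in the gas phase, on geometries optimised at B3LYP-D3(BJ)/def2-SVP. At B3LYP/def2-SVP this step's barrier is 23.9 kcal/mol, at B3LYP-D3(BJ)/def2-SVP 22.9 kcal/mol: a move by -1.0 kcal/mol. The median move among 106 steps of its class computed alike is +0.2 kcal/mol; eight of ten of those steps lie between -0.5 kcal/mol and +0.7 kcal/mol: this step lies under the lower end of that span. The class's median move is small, +0.2 kcal/mol, so it is the allowance that counts; the class's median added to the barrier at B3LYP/def2-SVP estimates the barrier at B3LYP-D3(BJ)/def2-SVP for a next step computed alike, 0.7 kcal/mol being the allowance: in eight of ten cases or more a counted step stayed within the allowance. This step's own barriers, 23.9 kcal/mol at B3LYP/def2-SVP and 22.9 kcal/mol at B3LYP-D3(BJ)/def2-SVP, differ by 1.0 kcal/mol; the sum comes to 24.1 kcal/mol with the median, 1.2 kcal/mol away: outside the allowance; here the barrier at B3LYP/def2-SVP taken as it is lies nearer than the sum. The 106 steps counted include this step.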